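On seeing the structures, the forecaster thought of the ring on the left before anything else. The step as drawn runs `C[C@@H:7]1[CH:4]=[C:9](c2ccccc2Cl)[CH2:3][C:1](=O)[O:8]1>>C/[CH:7]=[CH:4]\[C:9](c1ccccc1Cl)=[CH2:3].O=[C:1]=[O:8]`. As drawn, from left to right, this step is a retro-hetero-Diels-Alder loss of carbon dioxide from a 3,6-dihydro-2-pyranone to a diene. The reactant is a six-membered ring. Its members run from the ring oxygen O8 through the carbonyl carbon C1 and the methylene carbon C3 to C9, which bears the chlorophenyl group, then on to C4 and to C7, which bears the methyl group. C9 and C4 share the carbon-carbon double bond of the ring. The carbonyl oxygen stays on C1 and becomes the second oxygen of carbon dioxide. The aryl ring stays on C9, and the methyl group stays on C7. C3-C1 and C7-O8 break. In the diene, C3-C9 and C4-C7 each rise to a double bond, while C9-C4 drops to a single bond. In carbon dioxide, O8-C1 rises to a double bond.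

The forecaster reasoned that the two breaking bonds would go unevenly. It argued that stretching C7-O8 would place positive character on C7. That carbon was thought to be well stabilized as an allylic position bearing a methyl group. The departing oxygen should carry negative character through its carbonyl. The forecaster judged that C3-C1 would receive less help, with C3 only a methylene next to the aryl-bearing C9. It concluded that the carbon-oxygen bond would be somewhat longer than the carbon-carbon bond at the transition state, and it guessed a length for each. The forecaster pictured both bonds as partly broken in a central transition state. The forecaster reasoned that the lactone would part with carbon dioxide only reluctantly, and it judged the barrier from that thought.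

The calculation takes up the height of the climb next. Here barriers are counted from the reactant at its lowest located minimum; unless something else is named they are given in free energy (harmonic, 1 M), in the gas phase, at ωB97M-V/def2-TZVP//B3LYP-D3(BJ)/def2-SVP. Computed for this step is a barrier of 45.6 kcal/mol in free energy (harmonic, 1 M) above the reactant at its lowest located minimum at ωB97M-V/def2-TZVP//B3LYP-D3(BJ)/def2-SVP in the gas phase. The blind forecast of 38.0 kcal/mol for the barrier in free energy (harmonic, 1 M) above the reactant at its lowest located minimum at ωB97M-V/def2-TZVP//B3LYP-D3(BJ)/def2-SVP in the gas phase came out 7.6 kcal/mol too low. Across the whole step the calculation places a -6.7 kcal/mol reaction energy in free energy (harmonic, 1 M) between the separate, relaxed molecules of the two sides at ωB97M-V/def2-TZVP//B3LYP-D3(BJ)/def2-SVP in the gas phase.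

The geometry of the saddle point is the next question. The path has a single stage, and its saddle point has a single imaginary frequency of 443i cm-1. For the carbon-carbon bond, the optimised structures show C3-C1 at 1.52 Å at the reactant end of the path and C3-C1 at 1.72 Å at the transition state. The forecast of 2.15 Å for C3-C1 came out 0.43 Å too long. The carbon-oxygen bond appears with C7-O8 at 1.44 Å at the reactant end of the path and C7-O8 at 2.29 Å at the transition state. The forecast of 2.25 Å for C7-O8 came out 0.04 Å too short, which counts as a hit. The motion that carries the molecule across the saddle point involves both bonds. Of the stretching of the two breaking bonds in the imaginary mode, C3-C1 makes up 46%.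

The electronic side of the same structure comes from the bond orders. Here by bond order is meant the Wiberg bond order in the IAO basis, by charge the IAO charge, at B3LYP-D3(BJ)/def2-SVP. Bond by bond, the calculation shows C3-C1 with a bond order of 0.67 at the transition state and C7-O8 with a bond order of 0.22. Along the carbon chain of the diene stand C3-C9 with a bond order of 1.21, C4-C7 with a bond order of 1.46 and C9-C4 with a bond order of 1.40. Toward carbon dioxide stands O8-C1 with a bond order of 1.51. C3-C1 has covered 30% of the way to its product bond order, and C7-O8 has covered 75% of the way to its product bond order. C7-O8 is further along than C3-C1 at the transition state. On average the two breaking bonds stand at 53% of their change in bond order at the transition state. The blind forecast that the transition state would be central holds: the saddle point is central.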